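The groups on the reacting atoms can be read straight off the drawing: `COC(=O)[C:8](C#N)=[N+:7]=[N-:9].CO[C:6]#[C:4]C>>COC(=O)[C@:8]1(C#N)[N:7]=[N:9][C:6](OC)=[C:4]1C`. As drawn, from left to right, this step is a 1,3-dipolar cycloaddition of a diazo compound to an alkyne.

Start with the diazo compound, `COC(=O)[C:8](C#N)=[N+:7]=[N-:9]`. Its carbon, C8, carries two groups, a methyl ester and a cyano group, and has no hydrogen. C8 is joined by a double bond to N7, which is drawn with a plus charge. N7 is joined in turn to the end nitrogen, N9, which is drawn with a minus charge. The alkyne, `C[C:4]#[C:6]OC`, has a different group at each end of its triple bond: C6 carries a methoxy group, attached through its oxygen, and C4 carries a methyl group. Neither alkyne carbon has a hydrogen. All four atoms that gain a new partner are therefore either substituted carbons or the bare end nitrogen.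

Two bonds form, and each joins an end of one molecule to an end of the other. C8-C4 forms between the carbon with the ester and cyano groups and the carbon with the methyl group. N9-C6 forms between the end nitrogen and the carbon with the methoxy group. C8-N7 drops to a single bond. C4-C6 drops to a double bond. N7-N9 is drawn as a double bond on both sides of the arrow. No atom leaves, and the drawing shows no bond broken outright: every atom of the two molecules ends up in `COC(=O)[C@]1(C#N)N=NC(OC)=C1C`.

That product has a five-membered ring made of C8, N7, N9, C6 and C4, and its drawing has no formal charges. At the saddle point the reacting atoms form a ring of five atoms, and the calculation labels the ester's carbonyl group s-trans to the reacting C8-N7 double bond.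

In the product, the methoxy group stays on C6, which is bonded to N9 and C4 in the ring. The methyl group stays on C4, which is bonded to C6 and C8. C8 now has four different neighbours, namely the ester group, the cyano group, N7 and C4, and the product is drawn with one definite handedness at that carbon.

Energies are electronic, at B3LYP-D3(BJ)/def2-SVP in the gas phase, counted from the complex of the two partners; how far a bond has come means the share made of its change in Wiberg bond order between the path's two ends. This step's barrier is 25.9 kcal/mol and its reaction energy -41.4 kcal/mol. The saddle point in numbers: C8-C4 2.36 Å (bond order 0.24) and N9-C6 2.17 Å (bond order 0.30). At the saddle point the two forming bonds have come 26% of their way on the mean; its class, 233 steps computed alike, has a median of 27%, with eight of ten from 23% to 30%: this step lies inside that span. Up to a reaction energy of -44.0 kcal/mol, their median, these steps make up the more downhill half, with saddle points at a median of 25%; the other half at 28%: in this class the bonds have come less far at the saddle points of the more downhill steps; this step is of the less downhill half. Three classes, computed alike and ordered by their median reaction energies, each with that median and, behind it, the median of how far the bonds have come at its saddle points: this step's own class, 233 steps: -44.0 kcal/mol, 27%; 94 steps of the kind a six-electron ring closure of a dienylketene to a cyclohexa-2,4-dienone: -28.2 kcal/mol, 28%; 508 steps of the kind a [1,5]-sigmatropic hydrogen shift: -3.4 kcal/mol, 49%.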